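`O=C[C:2]([CH:4]=[CH2:7])=[CH2:9].c1ccc([CH:1]=[S:6])cc1>>O=C[C:2]1=[CH:4][CH2:7][S:6][C@H:1](c2ccccc2)[CH2:9]1`

`C[C:2]([CH:4]=[CH2:7])=[CH2:9].c1ccc([CH:1]=[S:6])cc1>>C[C:2]1=[CH:4][CH2:7][S:6][C@H:1](c2ccccc2)[CH2:9]1`

The two reactions drawn here belong to one class: read from left to right, each is a hetero-Diels-Alder reaction of a diene with a thiocarbonyl compound.

The single change between the two structures is the group on C2 of the diene: a formyl group in the formyl member, a methyl group in the methyl member. Each diene is a chain of four carbons, C9, C2, C4 and C7, with double bonds C9-C2 and C4-C7 joined by the single bond C2-C4. The partner in both reactions is thiobenzaldehyde, in which a double bond joins C1 to S6 and a phenyl ring stands on C1. Two bonds form in each reaction: C9-C1 and C7-S6. No connection between atoms is lost. C1-S6 drops to a single bond, as do C9-C2 and C4-C7, and C2-C4 rises to a double bond. The varied group sits on an inner carbon of the diene. C2 takes on no new neighbour, and it is directly bonded to C9, one end of the new C9-C1 bond. Each product is a six-membered ring of C1, S6, C7, C4, C2 and C9, with one sulfur atom and one double bond, C2-C4. The formyl or methyl group remains on C2, and the phenyl ring remains on C1, next to S6.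

The numbers compared are electronic energies in the gas phase; a gap is called only where it is larger than 1.0 kcal/mol; each structure is the one optimised at B3LYP-D3(BJ)/def2-SVP, whatever the level of its energy; both members' barriers are counted from the separated molecules.

At M06-2X/def2-TZVP the calculation gives 6.0 kcal/mol for the formyl member and 8.2 kcal/mol for the methyl member, a gap of 2.2 kcal/mol with the formyl member as the lower.

The formyl member comes to a barrier of 6.8 kcal/mol at ωB97M-V/def2-TZVP, the methyl member to one of 8.8 kcal/mol; the gap is 2.0 kcal/mol, and the lower barrier is the formyl member's.

From M06-2X/def2-TZVP to ωB97M-V/def2-TZVP the formyl member's barrier moves by +0.8 kcal/mol and the methyl member's by +0.6 kcal/mol; with its sign, as the methyl member's barrier less the formyl member's, the gap reads +2.2 kcal/mol and then +2.0 kcal/mol: a move of 0.2 kcal/mol.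

Over 99 counted pairs, made of 135 reactions of this class, a barrier's move has a median size of 0.7 kcal/mol, a gap's move one of 0.2 kcal/mol, and eight of ten gaps move by no more than 0.3 kcal/mol; taken over the 68 pairs whose gap is called at M06-2X/def2-TZVP: the same order at ωB97M-V/def2-TZVP in 63, the other order in none, too close to call in 5; this pair is among those counted.

When a further pair of the class is taken up, the gap at M06-2X/def2-TZVP carries over to ωB97M-V/def2-TZVP as it is, within 0.3 kcal/mol in eight cases of ten; a single barrier is another matter: its median move, 0.7 kcal/mol, is at least twice the gap's, 0.2 kcal/mol; none of these numbers says how accurate either level is.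

This pair's gap moves by 0.2 kcal/mol, within the allowance of 0.3 kcal/mol; the formyl member has the lower barrier at M06-2X/def2-TZVP and at ωB97M-V/def2-TZVP alike: the order holds.

How often such an estimate holds was counted on some computed cases of the class; for further cases it may hold less often.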